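The bonds to make and break sit in `C[C:3]1=[C:2](c2ncco2)[CH2:8][CH:1]=[CH:6][CH2:11]1>>C[c:3]1[c:2](-c2ncco2)[cH:8][cH:1][cH:6][cH:11]1.[H][H]`: H8-H11 forms, C8-H8 breaks and C11-H11 breaks. As drawn, from left to right, this step is a loss of dihydrogen from a cyclohexa-1,4-diene to an arene.

The starting material is a six-membered carbon ring. Going round it from the carbon with the methyl group, the ring atoms run C3, C2, C8, C1, C6, C11 and back to C3. Two double bonds are drawn in this ring, C2-C3 and C6-C1. C3 carries the methyl group. C2 carries an oxazole ring, joined through the carbon that stands between the ring nitrogen and the ring oxygen. C1 and C6 carry one hydrogen each. C8 and C11 are the two ring methylene carbons, with two hydrogens each. They stand opposite each other in the ring: C8 is bonded to C2 and C1, and C11 is bonded to C3 and C6.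

The named hydrogens are H8 on C8 and H11 on C11. C8-H8 breaks and C11-H11 breaks, and the new bond H8-H11 forms between two hydrogens that start out on different ring carbons. The other changes are all in the ring. C8-C2, C8-C1, C3-C11 and C11-C6, drawn single in the reactant, gain double-bond character. C2-C3 and C6-C1, drawn double in the reactant, lose double-bond character. The bonds to the methyl group and the oxazole ring stay out of the changes as drawn.

What is new in the product is the arene ring, with one hydrogen left on C8 and one on C11, and the methyl group and the oxazole ring on the neighbouring ring carbons C3 and C2. Beside it stands the dihydrogen molecule made of H8 and H11.

Counted from the reactant at its lowest located minimum; in this class one molecule passes through the saddle point; all at B3LYP-D3(BJ)/def2-SVP, geometries and harmonic frequencies too, as an ideal gas at 298.15 K and 1 atm. The Gibbs free energy of activation is the electronic barrier plus the changes in zero-point energy and thermal enthalpy, plus the entropy term, which is minus the temperature times the change in entropy. 45.5 kcal/mol in electronic energy, 41.4 kcal/mol in free energy: a correction of -4.1 kcal/mol. Over 74 counted reactions of the class: a median of -4.0 kcal/mol, -4.3 kcal/mol to -3.5 kcal/mol for four in five; here it lies inside that range. What to try on a further reaction of the class: take off 4.0 kcal/mol, allow a margin of 0.5 kcal/mol; at least four cases in five stayed inside that. What the median correction gives here, 41.5 kcal/mol, misses the computed 41.4 kcal/mol by 0.1 kcal/mol: inside the margin.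

How often such an estimate holds was counted on some computed cases of the class; for further cases it may hold less often.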